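Keep in front of you what the forecaster saw: `N#C/[CH:6]=[CH:7]/[CH:5]=[CH2:9].C[C:2]#[C:1]C=O>>C[C:2]1=[C:1](C=O)[CH2:9][CH:5]=[CH:7][C@@H:6]1C#N`. The forecaster thought that the cyano group and the aldehyde group would both withdraw electrons, and it reasoned that neither side would donate strongly.

As drawn, from left to right, this step is a Diels-Alder reaction with an alkyne as the dienophile.

Turning an acyl group about its bond to the alkyne carbon can give more than one saddle point, and only one of them is given here, so its barrier is not shown to be the lowest; a check of eight reactions of amide, aldehyde, trifluoromethyl ketone and diester alkynes (b3lyp-d3bj with def2-svp, up to five starts each) found two to four, the two lowest about the same in height on six, close on two.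

For the names you will need, partner A is `[CH2:9]=[CH:5]/[CH:7]=[CH:6]/C#N`, which bears C5, C6, C7 and C9, and partner B is `C[C:2]#[C:1]C=O`, which bears C1 and C2. Read the labels off the drawing. C9 is the methylene end of the diene in partner A, and C6 is the opposite end, which carries the cyano group. In partner B, C1 carries the aldehyde group and C2 carries the methyl group. C9-C1 and C6-C2 are the new bonds. C5-C7 rises to a double bond, while C9-C5 and C7-C6 each drop to a single bond and C1-C2 drops from a triple to a double bond. The product is a ring of six carbons.

How high should the climb be? The forecaster argued that the orbitals of two such molecules would match poorly, and it expected a barrier above that of an unsubstituted diene and alkyne. It reasoned too that the linear alkyne must bend considerably on the way to the saddle point.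

What about the two new bonds at the transition state? The forecaster mistook C9 for the most nucleophilic diene end, though the cyano group makes it the electrophilic one, and reasoned that the aldehyde group on C1 would be small enough to let that contact close in. On that mistaken ranking, the C6-C2 contact should stay longer, with the cyano-bearing C6 taken for a less nucleophilic end meeting the methyl-bearing C2.

And the overall look? The forecaster judged the push and pull of the substituents to be modest and the reaction to be only mildly exothermic, and it concluded that the transition state should be central.

Now open the calculation, and start with the height. What follows is electronic energy at ωB97M-V/def2-TZVP on geometries from B3LYP-D3(BJ)/def2-SVP in the gas phase, with each barrier counted from the separated molecules, wherever nothing else is named. On the geometries optimised at B3LYP-D3(BJ)/def2-SVP, the saddle point's and those of the minima on both sides, the barrier in electronic energy above the separated molecules in the gas phase comes to 13.6 kcal/mol at B3LYP-D3(BJ)/def2-SVP, 17.3 kcal/mol at B3LYP-D3(BJ)/def2-TZVP, 18.2 kcal/mol at M06-2X/6-311+G(d,p), 18.1 kcal/mol at ωB97X-D/def2-SVP and 20.4 kcal/mol at ωB97M-V/def2-TZVP. The blind forecast of 27.0 kcal/mol for the barrier in electronic energy above the separated molecules at ωB97M-V/def2-TZVP//B3LYP-D3(BJ)/def2-SVP in the gas phase lies 6.6 kcal/mol over the calculated value.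

The step as a whole comes to a reaction energy of -60.3 kcal/mol at ωB97M-V/def2-TZVP//B3LYP-D3(BJ)/def2-SVP in the gas phase, in electronic energy, between the separate, relaxed molecules of the two sides. At this level the reaction is more exothermic than the forecaster expected. How do the bonds change? Along the path the bonds change in one stage.

Now the two new bonds at the saddle point. The optimised structure has a C9-C1 distance of 2.15 Å at the transition state. The forecast of 2.15 Å for C9-C1 is exactly the calculated value and counts as a hit. Turn to the other contact, and the same structure has a C6-C2 distance of 2.54 Å. The forecast of 2.35 Å for C6-C2 is 0.19 Å shorter than the calculated value. Then you reach a C9-C1 distance of 1.51 Å at the product end of the path and a C6-C2 distance of 1.53 Å.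

What motion carries the system across? The saddle point has a single imaginary frequency of 388i cm-1. C9-C1 makes up 69% of the stretching of the two forming bonds in the imaginary mode, and C6-C2 makes up 31% of the stretching of the two forming bonds in the imaginary mode.

One convention before the next question: by bond order is meant the Wiberg bond order in the IAO basis, by charge the IAO charge, at B3LYP-D3(BJ)/def2-SVP. What has become of the old bonds? Partner A has C9-C5 with a bond order of 1.51 at the transition state, C7-C6 with a bond order of 1.51 and C5-C7 with a bond order of 1.34. Partner B shows C1-C2 with a bond order of 2.35.

And how far have the new bonds come? C9-C1 has covered 34% of the way to its product bond order, and C6-C2 has covered 21% of the way to its product bond order. The two forming bonds have made 28% of their change in bond order on average. The blind forecast that the transition state would be central does not hold: the saddle point is early.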